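How high is the barrier of this step, and which of the several numbers that can be quoted deserves that name?

Let us begin with the drawing: `CC(=O)OC[C@H]1[C@H](C)[C@@H:7]2[CH:4]=[N:9][C@H:2]1[N:5]=[N:6]2>>CC(=O)OC[C@H]1[C@H](C)[CH:7]=[CH:4][N:9]=[CH:2]1.[N:6]#[N:5]`

On the left, C7 and C2 are the two bridgehead carbons, and three bridges of two atoms each join them. One bridge is the azo unit, with N5 double-bonded to N6. Another is the imine, with C4 on C7, N9 on C2, and a double bond between C4 and N9. The third bridge holds two saturated carbons: the one bonded to C7 carries the methyl group, and the one bonded to C2 carries the side chain with the ester group. Both groups therefore stand next to a bridgehead. On the right, a six-membered ring remains, made of C7, C4, N9, C2 and the two saturated carbons. C7-N6 and N5-C2 break. C7-C4 rises to a double bond, C2-N9 rises to a double bond, and N9-C4 drops to a single bond.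

The step drawn here, read from left to right, is a retro-Diels-Alder loss of dinitrogen from the bicyclic adduct of an azine and an alkene.

The forecaster expected an easy loss of nitrogen because it reasoned that the departing fragment would be exceptionally stable. It reasoned that the methyl group and the ester side chain would be spectators. It thought that N9 would let N5-C2 stretch ahead of C7-N6, and that this unevenness should ease the barrier. The forecaster concluded that the bicycle would decompose on mild warming. It also reasoned that two weak carbon-nitrogen bonds and an azo double bond would give way to a triple bond and two conjugated double bonds, so the reaction energy should be negative.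

Now the height itself. What follows is electronic energy at ωB97M-V/def2-TZVP on geometries from B3LYP-D3(BJ)/def2-SVP in the gas phase, with each barrier counted from the reactant at its lowest located minimum, wherever nothing else is named. The calculation gives the step a barrier of 11.6 kcal/mol at ωB97M-V/def2-TZVP//B3LYP-D3(BJ)/def2-SVP in the gas phase, in electronic energy, above the reactant at its lowest located minimum. The blind forecast of 22.0 kcal/mol for the barrier in electronic energy above the reactant at its lowest located minimum at ωB97M-V/def2-TZVP//B3LYP-D3(BJ)/def2-SVP in the gas phase turned out 10.4 kcal/mol too high.

Keep the saddle point and change the kind of energy. With zero-point energy included, the step shows a barrier of 9.6 kcal/mol at ωB97M-V/def2-TZVP//B3LYP-D3(BJ)/def2-SVP in the gas phase, in electronic energy with zero-point energy, above the reactant at its lowest located minimum. Enthalpy comes next, with a barrier of 10.0 kcal/mol at ωB97M-V/def2-TZVP//B3LYP-D3(BJ)/def2-SVP in the gas phase, in enthalpy, above the reactant at its lowest located minimum. Free energy enters with a barrier of 8.5 kcal/mol at ωB97M-V/def2-TZVP//B3LYP-D3(BJ)/def2-SVP in the gas phase, in free energy (harmonic, 1 atm), above the reactant at its lowest located minimum. The treatment of low modes gives a barrier of 9.0 kcal/mol at ωB97M-V/def2-TZVP//B3LYP-D3(BJ)/def2-SVP in the gas phase, in free energy (low modes after Grimme, 1 atm), above the reactant at its lowest located minimum. A standard state names the pressure of a gas or the concentration of a dissolved species at which its free energy is counted. The other standard state brings a barrier of 8.5 kcal/mol at ωB97M-V/def2-TZVP//B3LYP-D3(BJ)/def2-SVP in the gas phase, in free energy (harmonic, 1 M), above the reactant at its lowest located minimum and a barrier of 9.0 kcal/mol at ωB97M-V/def2-TZVP//B3LYP-D3(BJ)/def2-SVP in the gas phase, in free energy (low modes after Grimme, 1 M), above the reactant at its lowest located minimum.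

The count also has a starting point to choose. The minimum at the reactant end of the path is a zero of its own. Counted from there, the step has a barrier of 11.3 kcal/mol at ωB97M-V/def2-TZVP//B3LYP-D3(BJ)/def2-SVP in the gas phase, in electronic energy, above the minimum at the reactant end of the path.

Where does the step lead? The path ends with a reaction energy of -33.7 kcal/mol at ωB97M-V/def2-TZVP//B3LYP-D3(BJ)/def2-SVP in the gas phase, in electronic energy, between the minima at the two ends of the path. The same two minima show a reaction energy of -31.5 kcal/mol at B3LYP-D3(BJ)/def2-SVP in the gas phase, in electronic energy, between the minima at the two ends of the path. The separate molecules show a reaction energy of -32.3 kcal/mol at ωB97M-V/def2-TZVP//B3LYP-D3(BJ)/def2-SVP in the gas phase, in electronic energy, between the separate, relaxed molecules of the two sides. The blind forecast of -48.0 kcal/mol for the reaction energy in electronic energy between the separate, relaxed molecules of the two sides at ωB97M-V/def2-TZVP//B3LYP-D3(BJ)/def2-SVP in the gas phase turned out 15.7 kcal/mol too low.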